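The step is drawn here: `[Pd+:6](<-[OH:3][B-:1](O)([c:2]1ccc(cc1)F)O)(<-[P:4](C(C)(C)C)(C(C)(C)C)C(C)(C)C)[c:5]1c(C(C)(C)C)ncc(C(=O)Nc2ccc(C)cc2)n1>>[Pd:6]([c:2]1ccc(F)cc1)(<-[OH:3][B:1](O)O)(<-[P:4](C(C)(C)C)(C(C)(C)C)C(C)(C)C)[c:5]1c(ncc(n1)C(Nc1ccc(C)cc1)=O)C(C)(C)C`. From the methylphenyl end, an amide nitrogen leads through a carbonyl carbon to a pyrazine ring that also bears a tert-butyl group, and the ring carbon C5 is bonded directly to Pd6. The source of both energies and geometries is the neural network potential OrbMol v2. Pd6 carries a positive charge in the drawing, and its other partners are a phosphorus atom and a boronate oxygen. P4 belongs to tri-tert-butylphosphine. O3 links Pd6 to B1, which carries a negative charge, further hydroxyl groups and a fluorophenyl ring attached through C2, with the fluorine across the ring from that carbon. At the start C2 is bound to B1 and already reaches the fourth site on Pd6. The fluorophenyl group is the one that moves. What happens here is the transmetalation of an aryl boronate to palladium. Pd6-C2 forms and C2-B1 breaks. This is a single step of the cycle, from a complex taken as formed. In the end form, Pd6 holds C2, C5, P4 and O3, and both charges are gone, with O3 now part of a neutral boric acid unit.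

The drawing leaves several matters open. How far has C2 travelled from B1 to Pd6 at the top? What happens to the geometry at B1, and to the link between B1 and O3? Which atoms face each other across Pd6? What is the cost of the passage?

Pd6-C2 runs from 2.38 Å through 2.14 Å at the top to 2.05 Å. C2-B1 is 1.65 Å at the outset and 2.03 Å at the top. B1-O3 is 1.55 Å at the outset, 1.47 Å at the top and 1.39 Å at the finish. At the outset the total of the angles between the oxygens at B1 is 329°, at the top 344°, at the finish 360°. The angle C2-Pd6-O3 reads 76° at the top, against 66° at the outset and 84° at the finish. At the top C2 stands opposite P4, and O3 opposite C5. The angle P4-Pd6-C2 goes from 163° at the top to 174° at the finish. Pd6-C5 runs from 1.96 Å at the outset to 1.98 Å at the top and to 1.97 Å at the finish. The potential was fitted to ωB97M-V with def2-TZVPD. The energies of these three points complete the picture. Numbers mean gas-phase electronic energy, counted from the starting form. The passage over the top requires a barrier of 10.4 kcal/mol. The path was traced from a single starting conformer. The step ends 8.4 kcal/mol below its start, leaving a return barrier of 18.8 kcal/mol.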